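The reacting atoms of `C[C@@H](c1cccc(C#N)c1)[CH:3]=[O+:8][BH3-:9]>>C[C@@H](c1cccc(C#N)c1)[CH2:3][O:8][BH2:9]` lie in a row: boron B9, oxygen O8 and carbon C3. B9 carries three hydrogens, H9 among them, and a formal negative charge. It is bonded to O8, which bears a formal positive charge and is drawn with a double bond to C3; O8 has no substituent other than these two atoms. C3 holds one hydrogen of its own and is bonded to a stereogenic carbon, which carries a methyl group, a hydrogen and a phenyl ring. That ring has a cyano group meta to its point of attachment. Read as drawn, the reactant is a single molecule, in which the oxygen of an aldehyde is bonded to a borane unit, and the step has no second partner. In this step H9 moves from boron to carbon: the H9-C3 bond forms, the B9-H9 bond breaks, and C3-O8 drops to a single bond. In the product, C3 is a methylene carbon bearing two hydrogens, B9 bears two hydrogens, and neither B9 nor O8 has a formal charge. Of this reaction's class 37 reactions are computed by us and summarised on a card (the numbers of one class's reactions, counted together); each is, as drawn, a hydride shift from boron to carbon in the Lewis adduct of a borane and a carbonyl compound; these reactions all start from the adduct of an aldehyde whose formyl group stands on a saturated carbon, and borane or dimethylborane, and have their barrier counted from that adduct, not from the free reactants. Measured from the minimum at the reactant end of the path, every barrier here is an electronic energy at ωB97M-V/def2-TZVP//B3LYP-D3(BJ)/def2-SVP in the gas phase. 13.3 kcal/mol is the card's median barrier, and 11.0 kcal/mol to 14.1 kcal/mol holds eight of ten of its barriers. With each member left out in turn, the median of the others misses its barrier by 0.9 kcal/mol on the mean and comes within two kcal/mol for 86% of them. Left out in its turn, this reaction is given 13.3 kcal/mol. For this reaction the calculation gives a barrier of 13.7 kcal/mol. That lies inside the span of the card's middle eight tenths. The estimate is 0.4 kcal/mol too low; this miss is smaller than the card's mean error, 0.9 kcal/mol. At the saddle point, the card has H9-C3 between 1.94 Å and 2.12 Å in eight of ten reactions and estimates 2.07 Å; calculated: 2.11 Å; the card has B9-H9 between 1.24 Å and 1.26 Å in eight of ten reactions and estimates 1.24 Å; calculated: 1.24 Å.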